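Begin at the reactant end of the path, before any bond has started to change. What lies in front of you? One molecule, and the step runs from it to two products: `CC(C)C[C@@H]1C[C@H:7]2[N:2]=[N:1][C@@H:9]1[CH:6]=[N:4]2>>CC(C)C[C@@H]1C[CH:7]=[N:4][CH:6]=[CH:9]1.[N:1]#[N:2]`. As drawn, from left to right, this step is a retro-Diels-Alder loss of dinitrogen from the bicyclic adduct of an azine and an alkene.

Take the reactant apart by eye. Where are the bridgeheads? They are C7 and C9, and three bridges of two atoms each run between them. One bridge is the nitrogen-nitrogen double bond, with N2 on C7 and N1 on C9. Another is made of C6 and N4: C6 stands on C9, N4 stands on C7, and a double bond joins them. The third holds two unlabelled carbons: a methylene on C7 and, on C9, a ring carbon that carries the isobutyl group.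

What do the reacting atoms bear? C7 carries one hydrogen, and so does C9. C6 carries one hydrogen as well. N1, N2 and N4 carry no hydrogen and no group. The isobutyl group, the one substituent of the molecule, stands on the ring carbon next to C9, and the neighbour of C7 in that bridge is the plain methylene.

Which bonds must go? Two bonds break, C9-N1 and N2-C7. With both gone, N1 and N2 leave as one molecule, dinitrogen, and N1-N2 rises to a triple bond.

What remains on the other side? C9-C6 rises to a double bond, C7-N4 rises to a double bond, and N4-C6 drops to a single bond. The other product is a six-membered ring holding one nitrogen atom. Walk round it: N4 has a double bond to C7 and a single bond to C6, C6 has a double bond to C9, and C9 stands on the carbon with the isobutyl group. The methylene closes the ring back to C7. Each labelled carbon still carries its one hydrogen.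

So the path runs from one bicyclic molecule to two separate molecules. How far along that path does the saddle point lie, and where does it stand among the steps of its class?

Energies are electronic, at B3LYP-D3(BJ)/def2-SVP in the gas phase, counted from the minimum at the reactant end of the path; how far a bond has come means the share made of its change in Wiberg bond order between the path's two ends. The barrier comes to 7.9 kcal/mol, the reaction energy to -31.8 kcal/mol. The saddle point in numbers: C9-N1 1.86 Å (bond order 0.56) and N2-C7 1.80 Å (bond order 0.58). At the saddle point the two breaking bonds have come 39% of their way on the mean; its class, 376 steps computed alike, has a median of 39%, with eight of ten from 36% to 42%: this step lies inside that span. Halved at the median of their reaction energies, -35.3 kcal/mol, these steps show a median of 38% at the saddle points of the more downhill half and of 39% in the other half: within a point of each other: in this class the two halves do not part; this step is of the less downhill half. Taken class by class, 167 classes computed alike: the classes' saddle points lie at a median of 26% in the third with the most downhill median reaction energies (-107.9 kcal/mol to -35.0 kcal/mol), 39% in the middle third, 51% in the third at the uphill end (-7.8 kcal/mol to +38.4 kcal/mol); this step's class, at -35.3 kcal/mol, belongs to the first third; for related steps textbooks know this direction, the more downhill the earlier the saddle point, as the Hammond postulate. In this step's class the bonds have come within 3 points of the class's median in eight of ten or more of the steps: so much to allow for on a next step of the class.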